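In `Br[c:4]1[cH:1][cH:6]o[cH:9]1` the bromine sits on C4, next to the ring carbon C9, while C6 at the other side of the ring oxygen has the unsubstituted C1 as its neighbour. The partner `C[N:3]=[O:7]` carries a methyl group on N3, which is doubly bonded to O7. In the step C6-N3 forms and C9-O7 forms, and the drawn product `C[N:3]1[O:7][C@H:9]2O[C@@H:6]1[CH:1]=[C:4]2Br` keeps the former ring oxygen as a bridge of one atom between C6 and C9. C1-C4 rises to a double bond, and N3-O7 drops to a single bond. At the saddle point the reacting atoms close a ring of six atoms, in the exo arrangement.

The forecaster reasoned that a weak, polarised nitrogen-oxygen double bond should make the nitroso partner reactive. It reasoned that the furan would have to give up its cyclic delocalisation on the way, so the climb should exceed that of an open-chain diene. The bromine was expected to add slightly to the climb. For the reaction energy the forecaster argued that two new single bonds would be paid for with two double bonds and the delocalisation of the furan, and that a weak nitrogen-oxygen single bond would remain in the ring; the release of energy was expected to be clear but not strong.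

As a convention for what comes next, barriers are counted from the separated molecules; unless something else is named they are given in electronic energy, in the gas phase, at ωB97M-V/def2-TZVP//B3LYP-D3(BJ)/def2-SVP. The calculation finds a 22.4 kcal/mol barrier in electronic energy above the separated molecules at ωB97M-V/def2-TZVP//B3LYP-D3(BJ)/def2-SVP in the gas phase. On the height of this climb, the blind forecast of 16.0 kcal/mol for the barrier in electronic energy above the separated molecules at ωB97M-V/def2-TZVP//B3LYP-D3(BJ)/def2-SVP in the gas phase came out 6.4 kcal/mol too low. The two sides of the step are separated by a reaction energy of -8.5 kcal/mol in electronic energy between the separate, relaxed molecules of the two sides at ωB97M-V/def2-TZVP//B3LYP-D3(BJ)/def2-SVP in the gas phase. The blind forecast of -8.0 kcal/mol for the reaction energy in electronic energy between the separate, relaxed molecules of the two sides at ωB97M-V/def2-TZVP//B3LYP-D3(BJ)/def2-SVP in the gas phase came out 0.5 kcal/mol too high, which counts as a hit.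

The same saddle point carries other numbers once the kind of energy changes. Zero-point energy is the vibrational energy that a molecule keeps even in its lowest vibrational state. For this correction, going from electronic energy to electronic energy with zero-point energy at B3LYP-D3(BJ)/def2-SVP in the gas phase raises the barrier, counted from the separated molecules, by 1.8 kcal/mol. One kind further on, going from electronic energy to enthalpy at B3LYP-D3(BJ)/def2-SVP in the gas phase moves the barrier, counted from the separated molecules, by 0.8 kcal/mol, which counts as about the same. The free energy comes next: the harmonic treatment yields a 37.2 kcal/mol barrier in free energy (harmonic, 1 atm) above the separated molecules at ωB97M-V/def2-TZVP//B3LYP-D3(BJ)/def2-SVP in the gas phase. With the other handling of the low modes the result is a 37.3 kcal/mol barrier in free energy (low modes after Grimme, 1 atm) above the separated molecules at ωB97M-V/def2-TZVP//B3LYP-D3(BJ)/def2-SVP in the gas phase. Changing the standard state of the harmonic value leaves a 35.3 kcal/mol barrier in free energy (harmonic, 1 M) above the separated molecules at ωB97M-V/def2-TZVP//B3LYP-D3(BJ)/def2-SVP in the gas phase.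

The starting point of the count is the remaining choice. The two molecules form a complex on their approach, and from it the optimised structures define a 25.2 kcal/mol barrier in electronic energy above the complex of the two partners at ωB97M-V/def2-TZVP//B3LYP-D3(BJ)/def2-SVP in the gas phase.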